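`CC(C)O[C@H:9]1[CH:5]=[CH:1][CH2:6][S:8]1(=O)=O`

An isopropoxy group sits on C9, a ring carbon bonded to sulfur S8, and S8 itself carries two oxo groups. C6, the other carbon on S8, is a methylene group, while C5 and C1, the ring carbons between C9 and C6, share the double bond. The reactant `CC(C)O[C@H:9]1[CH:5]=[CH:1][CH2:6][S:8]1(=O)=O` is a five-membered ring. Its products are the diene `[CH2:6]=[CH:1]/[CH:5]=[CH:9]\OC(C)C` and sulfur dioxide, `O=[S:8]=O`. Sulfur leaves with both its oxygens: C9-S8 and C6-S8 break, C9-C5 and C1-C6 each rise to a double bond, and C5-C1 drops to a single bond. The chain C9, C5, C1, C6 stays intact and becomes the diene, with the isopropoxy group on its end carbon C9 and a methylene end at C6.

From these structures one would expect the step to run in one stage, with one transition state and no intermediate. The forecaster reasoned that a lone pair on the oxygen could stabilise positive character developing on C9 as C9-S8 lengthens. That lone pair was also thought to weaken C9-S8 already in the reactant. The forecaster concluded that C9-S8 should stretch ahead of C6-S8, and that C6-S8 would follow it to the same transition state. The forecaster judged that the barrier should lie below that of the unsubstituted ring, since donation from the oxygen into the forming diene would ease the step. The transition state was expected to be central, with the breaking bonds already lengthened and the diene not yet planar.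

For everything that comes next, the level is B3LYP-D3(BJ)/def2-SVP in the gas phase and the energies are given in electronic energy, unless something else is named; a barrier is counted from the minimum at the reactant end of the path. The charges are IAO charges and the bond orders are of Wiberg's kind, in the IAO basis. The bonds to watch on the way from the reactant are the two carbon-sulfur bonds, with the energy beside them. At 3% of the stretch of the path in which the bonds change the electronic energy at B3LYP-D3(BJ)/def2-SVP in the gas phase is 4.0 kcal/mol above the minimum at the reactant end of the path, with C9-S8 at 1.98 Å (bond order 0.62), C6-S8 at 1.86 Å (0.72).

Where along this stretch does the saddle point lie? The transition state comes at 45% of the stretch of the path in which the bonds change. As to its place, the blind forecast that the transition state would be central holds: judged by how far the bond changes have come, the transition state is central. How high is it? The calculation gives a barrier of 13.7 kcal/mol in electronic energy above the minimum at the reactant end of the path at B3LYP-D3(BJ)/def2-SVP in the gas phase. Beside it stands a barrier of 27.6 kcal/mol in electronic energy above the minimum at the reactant end of the path at ωB97M-V/def2-TZVP//B3LYP-D3(BJ)/def2-SVP in the gas phase. The blind forecast of 30.0 kcal/mol for the barrier in electronic energy above the minimum at the reactant end of the path at B3LYP-D3(BJ)/def2-SVP in the gas phase was 16.3 kcal/mol too high.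

Do the two carbon-sulfur bonds change together or one after the other? C9-S8 is half changed at 39% of the stretch of the path in which the bonds change, and C6-S8 is half changed at 55% of that stretch. Concerning the sequence, the blind forecast that C9-S8 would change before C6-S8 along the path has the numbers leaning in its favour: they put C9-S8 ahead, though not by enough on every measure for a firm call.

Beyond the saddle point, the same two bonds are the ones to look at on the way down to the products. At 75% of the stretch of the path in which the bonds change the electronic energy at B3LYP-D3(BJ)/def2-SVP in the gas phase is 6.4 kcal/mol above the minimum at the reactant end of the path, with C9-S8 at 2.73 Å (bond order 0.08), C6-S8 at 2.44 Å (0.20). The blind forecast that the path would run in one stage holds: the path runs in one stage.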